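The exam question asks for the course of the reaction `COC(=O)[C:6](C)=[N+:8]=[N-:4].C1COC(C[C:7]#[CH:3])O1>>COC(=O)[C@@:6]1(C)[N:8]=[N:4][CH:3]=[C:7]1CC1OCCO1` along its path, from the reactant end to the product end.

The ring in which the bonds change has five atoms: C6, N8 and N4 from the diazo compound `COC(=O)[C:6](C)=[N+:8]=[N-:4]`, and C3 and C7 from the alkyne `[CH:3]#[C:7]CC1OCCO1`. In the diazo compound C6 carries a methyl group and the ester group and is double-bonded to N8, which carries a formal positive charge; N4 at the terminus carries a formal negative charge. In the alkyne C3 is the carbon with the hydrogen, and C7 carries the methylene group that links the triple bond to the acetal ring with its two oxygen atoms. C6 and C7 start in different molecules, and so do N4 and C3.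

Two bonds form, C6-C7 and N4-C3, and they close the ring. C6-N8 drops to a single bond. C7-C3 is drawn triple in the reactant and double in the product, and N8-N4 is drawn double on both sides. In the product C6 has four neighbours: the methyl group, the ester group, N8 and C7. Both formal charges are gone from the drawing.

As drawn, from left to right, this step is a 1,3-dipolar cycloaddition of a diazo compound to an alkyne.

Here the level is B3LYP-D3(BJ)/def2-SVP in the gas phase, energies are told in electronic energy and a barrier is measured from the complex of the two partners, save where something else is named. The bond orders are of Wiberg's kind, in the IAO basis. The path runs in one stage.

Where does the transition state lie? 35% of the stretch of the path in which the bonds change lies before the transition state. As for its position, early or late is judged here by the bond orders: on average the two forming bonds have come 29% of their way at the transition state (early under 40%, late over 60%), which makes it early; the place on the way, in per cent of the stretch, is a second measure. The optimised structure there is s-trans: the carbonyl group on C6 has its oxygen on the side of its bond to C6 away from the double bond C6-N8.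

How high is that transition state? The calculation gives a barrier that comes to 22.0 kcal/mol above the complex of the two partners, in electronic energy at B3LYP-D3(BJ)/def2-SVP in the gas phase. Right beside it stands a barrier that comes to 24.2 kcal/mol above the complex of the two partners, in electronic energy at ωB97M-V/def2-TZVP//B3LYP-D3(BJ)/def2-SVP in the gas phase.

The atoms to look at next are C6 and C7, and N4 and C3. For these four atoms, once 50% of the stretch of the path in which the bonds change lies behind, the electronic energy at B3LYP-D3(BJ)/def2-SVP in the gas phase has come to 17.9 kcal/mol above the complex of the two partners; C6-C7 measures 2.12 Å (bond order 0.49), N4-C3 measures 2.01 Å (0.54). Then, at the same atoms, once 97% of that stretch lies behind, the energy has come to -28.7 kcal/mol; C6-C7 measures 1.62 Å (bond order 0.92), N4-C3 measures 1.54 Å (1.02).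

At 97% of that stretch the path is not yet at its end: the energy there lies 9.5 kcal/mol above the minimum at the product end of the path. For the whole step the path has a reaction energy that comes to -38.2 kcal/mol between the minima at the two ends of the path, in electronic energy at B3LYP-D3(BJ)/def2-SVP in the gas phase.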